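Read from the structures as drawn, the case is `[CH:4]#[N+:5][O-:1].C/[N:7]=[CH:3]/CC(F)(F)F>>C[N:7]1[CH:4]=[N:5][O:1][C@@H:3]1CC(F)(F)F`. The step drawn here, read from left to right, is a 1,3-dipolar cycloaddition of a nitrile oxide to an imine.

In `[CH:4]#[N+:5][O-:1]` the carbon C4 bears one hydrogen and no other substituent. It is joined by a triple bond to N5, which carries the formal positive charge, and O1, bonded to N5, carries the formal negative charge. The second molecule, `C/[N:7]=[CH:3]/CC(F)(F)F`, is an imine drawn as the E isomer. Its nitrogen, N7, bears a methyl group. Its carbon, C3, bears one hydrogen and a methylene group, and that methylene carries a trifluoromethyl group, whose carbon stands two bonds from C3. The nitrile oxide brings three reacting atoms, O1, N5 and C4, and the imine brings two, N7 and C3.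

Two bonds form. C4-N7 joins the carbon end of the nitrile oxide to the imine nitrogen, and O1-C3 joins its oxygen end to the imine carbon. The N7-C3 double bond drops to a single bond, and the C4-N5 triple bond drops to a double bond. The N5-O1 bond is drawn single on both sides of the arrow.

The product, `C[N:7]1[CH:4]=[N:5][O:1][C@@H:3]1CC(F)(F)F`, holds a new ring closed through O1, N5, C4, N7 and C3, and it carries no formal charge. C4 now bears N7 beside its hydrogen, N7 bears C4 beside its methyl group, and C3 bears O1 beside its hydrogen and methylene group. C3 is drawn as a stereocentre with one defined configuration.

B3LYP-D3(BJ)/def2-SVP, gas phase, for energies, geometries and harmonic frequencies alike; in this class two molecules meet at the saddle point, and both barriers count from the separated molecules. Added here is the change in zero-point energy, the energy that a molecule's vibrations keep even at absolute zero. The barrier goes from 9.0 kcal/mol in electronic energy to 10.4 kcal/mol with zero-point energy: by +1.4 kcal/mol. 57 reactions of the class are counted: their median correction is +0.8 kcal/mol, and four of five run from +0.5 kcal/mol to +1.4 kcal/mol. Among these reactions a correction of +0.8 kcal/mol brought the electronic barrier to the one with zero-point energy, within a margin of 0.6 kcal/mol, in at least four cases in five. This reaction's own sum, 9.8 kcal/mol, misses the computed 10.4 kcal/mol by 0.6 kcal/mol: inside the margin.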